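`FC(F)(F)C(F)(F)[CH:5]=[CH2:8].FC(F)(F)[C:3](=[O:6])[O:2][OH:7]`

C5 carries a perfluoroethyl group and one hydrogen, and its neighbour C8 is a methylene end. In the other partner a trifluoromethyl group sits on C3, which also bears the carbonyl oxygen O6 and the peroxide oxygen O2; O2 is joined to O7, and O7 carries H7. The step as drawn is `FC(F)(F)C(F)(F)[CH:5]=[CH2:8].FC(F)(F)[C:3](=[O:6])[O:2][OH:7]>>FC(F)(F)C(F)(F)[C@@H:5]1[CH2:8][O:7]1.FC(F)(F)[C:3]([OH:6])=[O:2]`.

The step drawn here, read from left to right, is an epoxidation of an alkene by a peracid (the Prilezhaev reaction).

C8-O7 and C5-O7 form. O7-O2 and O7-H7 break, and H7-O6 forms. C8-C5 drops to a single bond, C3-O6 drops to a single bond, and O2-C3 rises to a double bond.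

From these structures the forecaster reasoned that the perfluoroethyl group would make the double bond a poor nucleophile toward the electrophilic oxygen. It reasoned that the trifluoromethyl group would activate the peracid and lower the barrier. The forecaster concluded that these two effects would partly cancel in the barrier above the complex of the partners. The forecaster argued that H7 would move only once carboxylate character had developed on O2 and O6, so C5-O7 should change before H7-O6. A deactivated alkene should displace the transition state toward the product side. The forecaster judged that a very reactive peracid would bring it back to a central position. The forecaster pictured a single transition state with no intermediate, so the path should run in one stage.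

What follows is electronic energy at B3LYP-D3(BJ)/def2-SVP in the gas phase wherever nothing else is named, with each barrier counted from the complex of the two partners. The bond orders are of Wiberg's kind, in the IAO basis.

For O7 and its bonds, at 2% of the stretch of the path in which the bonds change the electronic energy at B3LYP-D3(BJ)/def2-SVP in the gas phase is 10.2 kcal/mol above the complex of the two partners, with C8-O7 at 2.46 Å (bond order 0.05), C5-O7 at 2.39 Å (0.05), H7-O6 at 1.76 Å (0.09), O7-H7 at 0.99 Å (0.75), O7-O2 at 1.46 Å (0.92).

Where does the transition state lie? The transition state comes at 45% of the stretch of the path in which the bonds change. The climb to that point comes out as a barrier in electronic energy above the complex of the two partners at B3LYP-D3(BJ)/def2-SVP in the gas phase that comes to 21.0 kcal/mol. Beside it stands a barrier in electronic energy above the complex of the two partners at ωB97M-V/def2-TZVP//B3LYP-D3(BJ)/def2-SVP in the gas phase that comes to 29.3 kcal/mol. The blind forecast of 15.0 kcal/mol for the barrier in electronic energy above the complex of the two partners at B3LYP-D3(BJ)/def2-SVP in the gas phase lies 6.0 kcal/mol under the calculated value. As for where the saddle point falls, the blind forecast that the transition state would be central does not hold: judged by how far the bond changes have come, the transition state is early.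

How do C8-O7 and C5-O7 move relative to each other? Along the path C8-O7 and C5-O7 change together. At the transition state, C8-O7 and C5-O7 are about equally far along. And H7-O6 and O7-H7? Along the path H7-O6 and O7-H7 change together.

Which comes sooner, C5-O7 or H7-O6? The blind forecast that C5-O7 would change before H7-O6 along the path holds: along the path C5-O7 changes before H7-O6. C5-O7 is half changed at 57% of the stretch of the path in which the bonds change, and H7-O6 is half changed at 81% of that stretch.

The blind forecast that the path would run in one stage holds: the path has a single stage.

With the eye on O7-O2 and O7-H7, at 73% of the stretch of the path in which the bonds change the electronic energy at B3LYP-D3(BJ)/def2-SVP in the gas phase is 11.9 kcal/mol above the complex of the two partners, with C8-O7 at 1.79 Å (bond order 0.66), C5-O7 at 1.75 Å (0.65), H7-O6 at 1.49 Å (0.27), O7-H7 at 1.11 Å (0.57), O7-O2 at 2.10 Å (0.18).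

The point at 73% of that stretch is not the path's end: its energy stands 66.1 kcal/mol above the minimum at the product end of the path. The step has a reaction energy of -54.2 kcal/mol in electronic energy between the minima at the two ends of the path at B3LYP-D3(BJ)/def2-SVP in the gas phase.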